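Look at what sits on and next to the reacting atoms in this reaction: `[BH3-:6][NH3+:7].Fc1c(F)c(F)c([C:9](C(F)(F)F)=[O:5])c(F)c1F>>[BH2:6][NH2:7].Fc1c(F)c(F)c([C@H:9](C(F)(F)F)[OH:5])c(F)c1F`. The step drawn here, read from left to right, is a transfer of two hydrogens from an amine borane to a carbonyl group.

What do you have on the left? One partner is ammonia borane, `[BH3-:6][NH3+:7]`. Boron B6 bears three hydrogens and is joined to nitrogen N7, which bears three hydrogens of its own. As drawn, B6 carries a formal minus charge and N7 a formal plus charge. Of those six hydrogens, two take part: H6 on B6 and H7 on N7.

The other partner is a ketone, `[O:5]=[C:9](c1c(F)c(F)c(F)c(F)c1F)C(F)(F)F`. Its carbonyl carbon C9 is double-bonded to O5 and carries two further groups: a trifluoromethyl group and a pentafluorophenyl ring. That ring has six carbons, and five of them bear fluorine. Neither C9 nor O5 bears a hydrogen in the ketone.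

Which bonds change? Two break: H7-N7 and B6-H6. Two form: H7-O5 and H6-C9. Watch where each hydrogen goes: H7 passes from nitrogen to oxygen, and H6 passes from boron to carbon. C9-O5 drops to a single bond.

What is new on the right? The ketone has become the secondary alcohol `[OH:5][C@H:9](c1c(F)c(F)c(F)c(F)c1F)C(F)(F)F`: C9 now bears the former H6 beside O5 and its two groups, and O5 bears the former H7. C9 is a stereocentre, drawn as one enantiomer. The other product, `[BH2:6][NH2:7]`, has two hydrogens on B6 and two on N7, and it carries no formal charges.

The geometries come from B3LYP-D3(BJ)/def2-SVP; the barriers, electronic energies in the gas phase, count from the complex of the two partners. A complex of the two molecules lies 13.3 kcal/mol below them at B3LYP-D3(BJ)/def2-SVP, and the saddle point 7.4 kcal/mol below them: counted from the separated molecules the barrier would be negative, so the barriers here count from the complex. Keep basis-set superposition in mind: with a double-zeta basis, partners that sit close use each other's basis functions, so the complex and the saddle point both come out a few kcal/mol too low relative to the separated molecules. Between B3LYP-D3(BJ)/def2-SVP and ωB97M-V/def2-TZVP this step's barrier moves by +3.0 kcal/mol: from 5.9 kcal/mol to 8.9 kcal/mol. The class's own record, 155 steps computed alike: a median move of +3.4 kcal/mol, eight of ten from +2.4 kcal/mol to +4.3 kcal/mol: this step lies inside that span. For a next step of this class computed alike: add the class's median to the barrier at B3LYP-D3(BJ)/def2-SVP and allow for 1.0 kcal/mol: in eight of ten or more of these steps the sum lay that near the barrier at ωB97M-V/def2-TZVP. This step's own sum, 9.3 kcal/mol, misses its barrier at ωB97M-V/def2-TZVP by 0.4 kcal/mol: within the allowance; taken as it is, the barrier at B3LYP-D3(BJ)/def2-SVP misses that at ωB97M-V/def2-TZVP by 3.0 kcal/mol; this step is itself among the 155 steps counted.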